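`CO[C@@H:5]1[CH:9]=[C:4](c2ccccn2)[C:6]1=O`

C5, the saturated ring carbon, carries the methoxy group and a hydrogen. C4 carries a pyridyl group and shares the ring double bond with C9. C6, the carbonyl carbon, sits between C4 and C5. The step as drawn is `CO[C@@H:5]1[CH:9]=[C:4](c2ccccn2)[C:6]1=O>>CO/[CH:5]=[CH:9]/[C:4](c1ccccn1)=[C:6]=O`.

Which bonds change? From left to right, C6-C5 breaks, C6-C4 rises to a double bond, C9-C5 rises to a double bond and C4-C9 drops to a single bond. As drawn, from left to right, this step is an electrocyclic ring opening of a cyclobutenone to a vinylketene.

What should the structures lead one to expect? The forecaster reasoned that the methoxy group would rotate outward and lower the barrier as a donor on C5. The pyridyl group should add some stabilisation through conjugation with the forming ketene. The carbonyl should make this ring more prone to opening than a simple cyclobutene. Together these effects should bring the barrier below that of unsubstituted cyclobutene.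

The forecaster argued that opening the ring would be largely offset by turning a ketone into a less stable ketene. It reasoned, mistakenly, that the methoxy and pyridyl groups would form a push-pull system that would stabilise the open form, where the two are in fact only cross-conjugated. On the forecaster's reasoning, the opening should end downhill in electronic energy.

How high is the barrier? What follows is electronic energy at ωB97M-V/def2-TZVP on geometries from B3LYP-D3(BJ)/def2-SVP in the gas phase wherever nothing else is named, with each barrier counted from the reactant at its lowest located minimum. The calculation gives the opening a barrier of 25.3 kcal/mol in electronic energy above the reactant at its lowest located minimum at ωB97M-V/def2-TZVP//B3LYP-D3(BJ)/def2-SVP in the gas phase. The blind forecast of 24.0 kcal/mol for the barrier in electronic energy above the reactant at its lowest located minimum at ωB97M-V/def2-TZVP//B3LYP-D3(BJ)/def2-SVP in the gas phase came out 1.3 kcal/mol too low, which counts as a hit.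

What does the kind of energy do to that number? With zero-point energy the step has a barrier of 23.6 kcal/mol in electronic energy with zero-point energy above the reactant at its lowest located minimum at ωB97M-V/def2-TZVP//B3LYP-D3(BJ)/def2-SVP in the gas phase. Enthalpy gives a barrier of 23.7 kcal/mol in enthalpy above the reactant at its lowest located minimum at ωB97M-V/def2-TZVP//B3LYP-D3(BJ)/def2-SVP in the gas phase. Free energy gives a barrier of 23.4 kcal/mol in free energy (harmonic, 1 atm) above the reactant at its lowest located minimum at ωB97M-V/def2-TZVP//B3LYP-D3(BJ)/def2-SVP in the gas phase. A switch of standard state gives a barrier of 23.4 kcal/mol in free energy (harmonic, 1 M) above the reactant at its lowest located minimum at ωB97M-V/def2-TZVP//B3LYP-D3(BJ)/def2-SVP in the gas phase.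

The treatment of low modes after Grimme gives each vibration an entropy between that of a harmonic oscillator and that of a free rotor, closer to the rotor the softer the vibration, and leaves zero-point energy and enthalpy harmonic. With those low modes the step has a barrier of 23.4 kcal/mol in free energy (low modes after Grimme, 1 atm) above the reactant at its lowest located minimum at ωB97M-V/def2-TZVP//B3LYP-D3(BJ)/def2-SVP in the gas phase. With the other standard state it has a barrier of 23.4 kcal/mol in free energy (low modes after Grimme, 1 M) above the reactant at its lowest located minimum at ωB97M-V/def2-TZVP//B3LYP-D3(BJ)/def2-SVP in the gas phase.

What do other levels give on the same geometries? Keeping the structures of the saddle point and of the minima on both sides as B3LYP-D3(BJ)/def2-SVP gave them, the barrier in electronic energy above the reactant at its lowest located minimum in the gas phase is 20.9 kcal/mol at B3LYP-D3(BJ)/def2-SVP, 21.4 kcal/mol at B3LYP-D3(BJ)/6-31G(d), 19.9 kcal/mol at B3LYP-D3(BJ)/def2-TZVP, 22.2 kcal/mol at PBE0-D3(BJ)/def2-TZVP and 25.3 kcal/mol at ωB97M-V/def2-TZVP. Against the geometry's own level, going from B3LYP-D3(BJ)/def2-SVP to B3LYP-D3(BJ)/6-31G(d)//B3LYP-D3(BJ)/def2-SVP, in electronic energy in the gas phase, moves the barrier, counted from the reactant at its lowest located minimum, by 0.5 kcal/mol, which counts as about the same. Next, going from B3LYP-D3(BJ)/def2-SVP to B3LYP-D3(BJ)/def2-TZVP//B3LYP-D3(BJ)/def2-SVP, in electronic energy in the gas phase, moves the barrier, counted from the reactant at its lowest located minimum, by 1.0 kcal/mol, which counts as about the same. Last of the three, going from B3LYP-D3(BJ)/def2-SVP to PBE0-D3(BJ)/def2-TZVP//B3LYP-D3(BJ)/def2-SVP, in electronic energy in the gas phase, raises the barrier, counted from the reactant at its lowest located minimum, by 1.3 kcal/mol.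

The continuum models come at the end of this question, and going from the gas phase to a conductor-like polarizable continuum model of acetonitrile at B3LYP-D3(BJ)/def2-SVP, in electronic energy, moves the barrier, counted from the reactant at its lowest located minimum, by 0.0 kcal/mol, which counts as about the same, while going from the gas phase to the SMD (solvation model based on density) continuum model of acetonitrile at B3LYP-D3(BJ)/def2-SVP, in electronic energy, moves the barrier, counted from the reactant at its lowest located minimum, by 0.2 kcal/mol, which counts as about the same. For the second solvent, going from the gas phase to a conductor-like polarizable continuum model of toluene at B3LYP-D3(BJ)/def2-SVP, in electronic energy, moves the barrier, counted from the reactant at its lowest located minimum, by 0.0 kcal/mol, which counts as about the same, while going from the gas phase to the SMD (solvation model based on density) continuum model of toluene at B3LYP-D3(BJ)/def2-SVP, in electronic energy, moves the barrier, counted from the reactant at its lowest located minimum, by 0.4 kcal/mol, which counts as about the same.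

Where does the step lead? The path ends with a -2.2 kcal/mol reaction energy in electronic energy between the minima at the two ends of the path at ωB97M-V/def2-TZVP//B3LYP-D3(BJ)/def2-SVP in the gas phase. The calculation also gives a -5.5 kcal/mol reaction energy in electronic energy between the minima at the two ends of the path at B3LYP-D3(BJ)/def2-SVP in the gas phase. The opening shows a -3.9 kcal/mol reaction energy in electronic energy between the separate, relaxed molecules of the two sides at ωB97M-V/def2-TZVP//B3LYP-D3(BJ)/def2-SVP in the gas phase. The blind forecast of -2.0 kcal/mol for the reaction energy in electronic energy between the separate, relaxed molecules of the two sides at ωB97M-V/def2-TZVP//B3LYP-D3(BJ)/def2-SVP in the gas phase came out 1.9 kcal/mol too high, which counts as a hit.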